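`C[CH:6]([OH:8])[CH:2](N)[CH:3](C)O`

C2 carries an amino group and sits between two carbons. C6, on one side, has a methyl group and the hydroxyl O8. C3, on the other side, has a methyl group and a hydroxyl of its own. The reaction as drawn is `C[CH:6]([OH:8])[CH:2](N)[CH:3](C)O>>C[CH:6]([CH:3](C)O)[CH:2](N)[OH:8]`. Read the two sides against each other and O8 has moved from C6 to C2, while C3 has moved from C2 to C6. So C6-C3 and C2-O8 form, and C2-C3 and C6-O8 break, with the reacting atoms in a ring of four atoms at the transition state. The amino group stays on C2, which in the product also bears O8.

The forecaster reasoned that no charge, radical or catalyst would soften the cost of breaking a carbon-carbon and a carbon-oxygen bond in the same event. From that it guessed a figure for the barrier. It reasoned that O8 could bridge two carbons with its lone pairs and that C3 would do so only reluctantly. The forecaster reasoned that the nitrogen lone pair would ease any electron deficiency at C2 during the shift of O8. The forecaster expected C6-O8 to loosen first and C2-C3 to stretch only then. The path should then show two stages passing through one transition state. The forecaster judged the two ends to be close in energy and expected the transition state near the middle of the path.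

Now for the calculation. What follows is electronic energy at B3LYP-D3(BJ)/def2-SVP in the gas phase wherever nothing else is named, with each barrier counted from the minimum at the reactant end of the path. Bond orders are Wiberg bond orders in the IAO basis and charges are IAO charges.

Where does the transition state lie? The transition state lies at 47% of the stretch of the path in which the bonds change. For the four bonds around C2 and C6, 47% into the stretch of the path in which the bonds change, the electronic energy at B3LYP-D3(BJ)/def2-SVP in the gas phase stands at 95.7 kcal/mol above the minimum at the reactant end of the path; C6-C3 is 2.21 Å long (bond order 0.32), C2-O8 is 2.21 Å long (0.19), C2-C3 is 2.29 Å long (0.25), C6-O8 is 2.09 Å long (0.27).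

How high is the climb? The calculation arrives at a barrier in electronic energy above the minimum at the reactant end of the path at ωB97M-V/def2-TZVP//B3LYP-D3(BJ)/def2-SVP in the gas phase that comes to 99.6 kcal/mol. Next to it stands a barrier in electronic energy above the minimum at the reactant end of the path at B3LYP-D3(BJ)/def2-SVP in the gas phase that comes to 95.7 kcal/mol. The blind forecast of 60.0 kcal/mol for the barrier in electronic energy above the minimum at the reactant end of the path at B3LYP-D3(BJ)/def2-SVP in the gas phase was 35.7 kcal/mol too low. As for the position of the saddle point, the blind forecast that the transition state would be central holds: judged by how far the bond changes have come at the transition state, 50% on average (under 40% early, over 60% late), the transition state is central; the per cent of the stretch says where it lies on the way, which is another measure.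

Do the bonds change together or one after the other? Along the path C6-O8 changes before C2-O8, and along the path C2-C3 changes before C6-C3. For the two bonds that break, C2-C3 reaches half of its change at 35% of the stretch of the path in which the bonds change, and C6-O8 reaches half of its change at 36% of that stretch. On the sequence of this pair, the blind forecast that C6-O8 would change before C2-C3 along the path stays open: the calculation does not settle it. The forecast that the path would run in two stages does not hold: the path has a single stage.

For the new bonds C6-C3 and C2-O8, 99% into the stretch of the path in which the bonds change, the electronic energy at B3LYP-D3(BJ)/def2-SVP in the gas phase stands at 27.4 kcal/mol above the minimum at the reactant end of the path; C6-C3 is 1.67 Å long (bond order 0.92), C2-O8 is 1.73 Å long (0.79), C2-C3 is 2.56 Å long (0.01), C6-O8 is 2.44 Å long (0.02).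

The point at 99% of that stretch is not the path's end: its energy stands 31.7 kcal/mol above the minimum at the product end of the path. The calculation gives a -4.3 kcal/mol reaction energy in electronic energy between the minima at the two ends of the path at B3LYP-D3(BJ)/def2-SVP in the gas phase. At this level the reaction is more downhill than the forecaster expected in judging the two ends close in energy.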